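In the step `C[C:9]1(C)[S:6][CH:1]=[CH:7][CH:4]=[C:5]1C(F)(F)F>>C[C:9](C)=[C:5](C(F)(F)F)/[CH:4]=[CH:7]\[CH:1]=[S:6]`, the saturated ring carbon C9 carries two methyl groups and is bonded to S6, and its neighbour C5 carries the trifluoromethyl group. The ring has six atoms: S6, C1, C7, C4, C5 and C9. As drawn, from left to right, this step is a six-electron ring opening of a 2H-thiopyran, in which the bond from sulfur to the saturated ring carbon breaks, to an open-chain thiocarbonyl compound with a cis middle double bond. In the drawn product, S6-C1, C9-C5 and C4-C7 each rise to a double bond, while C5-C4 and C7-C1 each drop to a single bond.

The forecaster reasoned that the tertiary S6-C9 bond would be weak and well stabilised on stretching. It expected this tertiary centre to bring the barrier down somewhat from that of a bare thiopyran. The forecaster judged the new fully substituted alkene at C9-C5 to be a gain in energy. The forecaster argued that the real cost would lie in trading a strong ring carbon-sulfur single bond and a carbon-carbon double bond for a poor carbon-sulfur double bond. It reasoned that conjugation of the thiocarbonyl with the diene would compensate only in part. The forecaster concluded that the opening would be uphill.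

For the numbers, energies are given in electronic energy at ωB97M-V/def2-TZVP//B3LYP-D3(BJ)/def2-SVP in the gas phase, unless something else is named, and a barrier is counted from the reactant at its lowest located minimum. For the breaking of S6-C9 the calculation finds a 31.9 kcal/mol barrier in electronic energy above the reactant at its lowest located minimum at ωB97M-V/def2-TZVP//B3LYP-D3(BJ)/def2-SVP in the gas phase. The blind forecast of 27.0 kcal/mol for the barrier in electronic energy above the reactant at its lowest located minimum at ωB97M-V/def2-TZVP//B3LYP-D3(BJ)/def2-SVP in the gas phase lies 4.9 kcal/mol under the calculated value.

The same saddle point can be quoted in other kinds of energy. Next on the ladder stands a 30.3 kcal/mol barrier in electronic energy with zero-point energy above the reactant at its lowest located minimum at ωB97M-V/def2-TZVP//B3LYP-D3(BJ)/def2-SVP in the gas phase. Then comes a 30.5 kcal/mol barrier in enthalpy above the reactant at its lowest located minimum at ωB97M-V/def2-TZVP//B3LYP-D3(BJ)/def2-SVP in the gas phase. The step after that brings a 29.8 kcal/mol barrier in free energy (harmonic, 1 atm) above the reactant at its lowest located minimum at ωB97M-V/def2-TZVP//B3LYP-D3(BJ)/def2-SVP in the gas phase. The treatment of low modes after Grimme gives each vibration an entropy between that of a harmonic oscillator and that of a free rotor, the softer the vibration the closer to the rotor, while zero-point energy and enthalpy stay harmonic. This treatment yields a 29.9 kcal/mol barrier in free energy (low modes after Grimme, 1 atm) above the reactant at its lowest located minimum at ωB97M-V/def2-TZVP//B3LYP-D3(BJ)/def2-SVP in the gas phase. The standard state comes last. With harmonic modes the step shows a 29.8 kcal/mol barrier in free energy (harmonic, 1 M) above the reactant at its lowest located minimum at ωB97M-V/def2-TZVP//B3LYP-D3(BJ)/def2-SVP in the gas phase. With the softened modes it shows a 29.9 kcal/mol barrier in free energy (low modes after Grimme, 1 M) above the reactant at its lowest located minimum at ωB97M-V/def2-TZVP//B3LYP-D3(BJ)/def2-SVP in the gas phase.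

Where the step leads is the last question. The ring opening has a 26.8 kcal/mol reaction energy in electronic energy between the minima at the two ends of the path at ωB97M-V/def2-TZVP//B3LYP-D3(BJ)/def2-SVP in the gas phase. The same path shows a 22.2 kcal/mol reaction energy in electronic energy between the minima at the two ends of the path at B3LYP-D3(BJ)/def2-SVP in the gas phase. The calculation also yields a 22.0 kcal/mol reaction energy in electronic energy between the separate, relaxed molecules of the two sides at ωB97M-V/def2-TZVP//B3LYP-D3(BJ)/def2-SVP in the gas phase. The blind forecast of 10.0 kcal/mol for the reaction energy in electronic energy between the separate, relaxed molecules of the two sides at ωB97M-V/def2-TZVP//B3LYP-D3(BJ)/def2-SVP in the gas phase lies 12.0 kcal/mol under the calculated value.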